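`CC[C:8](C)=[C:6]=O.CC(C)[CH:5]=[C:4]=O`

Read from the drawing, an ethyl and a methyl group sit on C8, and an isopropyl group and a hydrogen sit on C5, in `CC[C:8](C)=[C:6]=O.CC(C)[CH:5]=[C:4]=O>>CC[C@:8]1(C)[C:6](=O)[C@H:5](C(C)C)[C:4]1=O`. The step drawn here, read from left to right, is a [2+2] cycloaddition of two ketenes to a cyclobutane-1,3-dione. The molecule `CC[C:8](C)=[C:6]=O` has C8 doubly bonded to C6, and C6 carries an oxygen. Its partner `CC(C)[CH:5]=[C:4]=O` has C5 doubly bonded to C4, and C4 carries an oxygen of its own. In these two ketenes, C6 and C4 each have two neighbours, a carbon and an oxygen. The product `CC[C@:8]1(C)[C:6](=O)[C@H:5](C(C)C)[C:4]1=O` is one molecule, built on a ring of four carbon atoms, two of which are carbonyl carbons. On the product side, C8-C4 is a new bond and C6-C5 is a new bond. C8-C6 drops to a single bond, and C5-C4 drops to a single bond. C6 and C4 now each have three neighbours, two ring carbons and an oxygen. C8 now has four carbon neighbours, and C5 has three carbon neighbours and one hydrogen. The product as drawn gives both C8 and C5 a defined configuration, and neither atom is a stereocentre in its ketene. The energies are electronic, in the gas phase; the two levels differ in how the energy is computed, not in the structures: the geometries are those of B3LYP-D3(BJ)/def2-SVP; by reaction energy is meant the difference between the separate, relaxed molecules of the two sides. The reaction energy of this step is -33.3 kcal/mol at B3LYP-D3(BJ)/def2-SVP, -25.1 kcal/mol at B3LYP-D3(BJ)/def2-TZVP; that is a shift of +8.2 kcal/mol. Over 52 counted steps of this class, shifts run from +6.0 kcal/mol to +8.0 kcal/mol in eight cases of ten, with a median of +6.9 kcal/mol; this step is among those counted and lies over that span. With a further step of this class in hand, the reaction energy at B3LYP-D3(BJ)/def2-TZVP is estimated as the one at B3LYP-D3(BJ)/def2-SVP plus 6.9 kcal/mol, with a margin of 1.1 kcal/mol (how far that span reaches from its median); such a margin covers the move from one level to the other and says nothing of the error left at the second. This step by the rule: -33.3 kcal/mol plus 6.9 kcal/mol comes to -26.4 kcal/mol; the value computed at B3LYP-D3(BJ)/def2-TZVP is -25.1 kcal/mol; the difference, 1.3 kcal/mol, is outside the margin. This step's reaction energy is better taken from ωB97M-V/def2-TZVP, which on the same geometries gives -32.3 kcal/mol.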